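Two small molecules meet in this case, `c1ccc([C:3]#[N+:9][CH2-:7])cc1` and `c1ccc([C:4]#[CH:5])nc1`. In the phenyl-bearing molecule, C3 carries the phenyl ring and is joined to N9, which has a formal positive charge. N9 also holds C7, a methylene end with a formal negative charge. In the other molecule, C4 and C5 are joined by a triple bond. C4 bears a pyridyl ring, attached through the ring carbon next to the ring nitrogen, and C5 bears one hydrogen. Joining C3 and C7 across the two alkyne carbons closes a ring. Each product holds a five-membered ring with one nitrogen in it. The triple bond of the alkyne appears as a double bond in each product, and the ring nitrogen is doubly bonded to the phenyl-bearing carbon.

The alkyne can meet its partner in two orientations, and these define the fork. The substituted carbon at unsubstituted carbon path is drawn as `c1ccc([C:3]#[N+:9][CH2-:7])cc1.c1ccc([C:4]#[CH:5])nc1>>c1ccc([C:3]2=[N:9][CH2:7][C:4](c3ccccn3)=[CH:5]2)cc1`. There C3-C5 forms and C7-C4 forms, which places the pyridyl-bearing carbon next to the methylene carbon in `C1=C(c2ccccn2)CN=C1c1ccccc1`. The substituted carbon at substituted carbon path is drawn as `c1ccc([C:3]#[N+:9][CH2-:7])cc1.c1ccc([C:4]#[CH:5])nc1>>c1ccc([C:3]2=[N:9][CH2:7][CH:5]=[C:4]2c2ccccn2)cc1`. There C3-C4 forms and C7-C5 forms, and in `C1=C(c2ccccn2)C(c2ccccc2)=NC1` the phenyl-bearing carbon and the pyridyl-bearing carbon are neighbours in the ring.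

The structures invite a forecast on which orientation should have the lower barrier. The forecaster reasoned that the reaction would be governed by a high-lying filled orbital of the phenyl-bearing molecule acting on the empty orbital of the alkyne. The forecaster judged that the pyridyl ring would withdraw electrons and that the empty orbital would be polarized toward C5. It thought that the filled orbital would be concentrated on C3. The forecaster argued that matching these two large coefficients should favour a bond between C3 and C5. It expected that the rival orientation would bring the two aryl rings together at a forming bond. The forecaster expected that the electronic matching and the relief from that contact would reinforce each other. The forecaster expected that the substituted carbon at unsubstituted carbon path would have the lower barrier.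

Here the level is ωB97M-V/def2-TZVP//B3LYP-D3(BJ)/def2-SVP in the gas phase, energies are told in electronic energy and a barrier is measured from the separated molecules, save where something else is named. The blind forecast that the substituted carbon at unsubstituted carbon path would have the lower barrier does not hold: the barrier in electronic energy above the separated molecules at ωB97M-V/def2-TZVP//B3LYP-D3(BJ)/def2-SVP in the gas phase on the substituted carbon at unsubstituted carbon path, 6.1 kcal/mol, and that on the substituted carbon at substituted carbon path, 6.6 kcal/mol, are about the same.

The transition states behind these two barriers can now be taken in turn. Charges are IAO charges and bond orders are Wiberg bond orders in the IAO basis, at B3LYP-D3(BJ)/def2-SVP. Each path makes two carbon-carbon bonds in the same step. For the pair of new bonds in `[CH:5]1=[C:4](c2ccccn2)[CH2:7][N:9]=[C:3]1c1ccccc1`, C3-C5 has covered 21% of the way to its product bond order at the transition state of the substituted carbon at unsubstituted carbon path, and C7-C4 has covered 13% of the way to its product bond order. For the pair in `[CH:5]1=[C:4](c2ccccn2)[C:3](c2ccccc2)=[N:9][CH2:7]1`, C7-C5 has covered 24% of the way to its product bond order at the transition state of the substituted carbon at substituted carbon path, and C3-C4 has covered 12% of the way to its product bond order. As for the position of the saddle points, the transition state is early in both paths.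

Placed side by side, the barrier in electronic energy above the separated molecules at ωB97M-V/def2-TZVP//B3LYP-D3(BJ)/def2-SVP in the gas phase of the substituted carbon at substituted carbon path and that of the substituted carbon at unsubstituted carbon path lie 0.5 kcal/mol apart, which counts as about the same. The substituted carbon at unsubstituted carbon path and the substituted carbon at substituted carbon path lie too close to name a winner.

What remains to compare is how charge sits on the reacting atoms. Begin with the phenyl-bearing carbon, where the charge on C3 at the transition state of the substituted carbon at unsubstituted carbon path, 0.04 e, is more negative than that at the transition state of the substituted carbon at substituted carbon path, 0.12 e. At the methylene end of the same molecule, the charge on C7 at the transition state of the substituted carbon at substituted carbon path, -0.27 e, is more negative than that at the transition state of the substituted carbon at unsubstituted carbon path, -0.23 e. The two alkyne carbons appear as C5 with a charge of -0.21 e at the transition state of the substituted carbon at unsubstituted carbon path and C4 with a charge of -0.07 e. In the rival saddle point the calculation has C5 with a charge of -0.22 e at the transition state of the substituted carbon at substituted carbon path and C4 with a charge of -0.06 e.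

Beyond the saddle points lie the two ring products, and the reaction energy in electronic energy between the separate, relaxed molecules of the two sides at ωB97M-V/def2-TZVP//B3LYP-D3(BJ)/def2-SVP in the gas phase on the substituted carbon at substituted carbon path, -96.9 kcal/mol, is higher than that on the substituted carbon at unsubstituted carbon path, -100.2 kcal/mol. The last comparison returns to the barriers: the barrier in electronic energy above the separated molecules at B3LYP-D3(BJ)/def2-SVP in the gas phase on the substituted carbon at unsubstituted carbon path, 2.1 kcal/mol, and that on the substituted carbon at substituted carbon path, 1.8 kcal/mol, are about the same.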